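Notes to self, so I can rebuild this step from the drawing. The reaction is `C[C:5](=[CH2:3])[C:8](F)=[CH2:9].C1COC([CH:6]=[O:7])O1>>C[C:5]1=[C:8](F)[CH2:9][C@H:6](C2OCCO2)[O:7][CH2:3]1`. On the left partner, a methyl group sits on C5 and a fluorine on C8, and the two ends, C3 and C9, are plain methylene carbons. On the right partner, the aldehyde carbon C6 carries a five-membered ring holding two oxygens, and O7 is the carbonyl oxygen. C9 must bond to C6 and C3 to O7, so a six-membered ring closes. C9-C6 and C3-O7 form, and C6-O7 drops to a single bond. C9-C8 and C5-C3 each drop to a single bond, and C8-C5 rises to a double bond.

The step drawn here, read from left to right, is a hetero-Diels-Alder reaction of a diene with a heterodienophile.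

The forecaster reasoned that the methyl group on C5 would make the diene moderately electron-rich. It thought the fluorine on C8 would deactivate it mildly through induction and donate somewhat. The forecaster expected the two substituents to speed the reaction slightly over the parent diene. It reasoned that the aldehyde would lack any Lewis acid activation, so the barrier should stay in the range of uncatalysed aldehyde additions to simple dienes. The forecaster argued that two pi bonds would be traded for two sigma bonds. It expected less energy released than in an all-carbon case, because a strong carbon-oxygen pi bond would be lost. The forecaster judged that the product alkene would be comfortably stable. It expected the step to run downhill.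

Now the height of the saddle point. The level is ωB97M-V/def2-TZVP//B3LYP-D3(BJ)/def2-SVP in the gas phase, the energies are given in electronic energy and a barrier is counted from the separated molecules, unless something else is named. In the endo saddle point the reacting atoms form a ring of six atoms, and the calculation finds a barrier that comes to 18.0 kcal/mol in electronic energy above the separated molecules at ωB97M-V/def2-TZVP//B3LYP-D3(BJ)/def2-SVP in the gas phase. The blind forecast of 27.0 kcal/mol for the barrier in electronic energy above the separated molecules at ωB97M-V/def2-TZVP//B3LYP-D3(BJ)/def2-SVP in the gas phase came out 9.0 kcal/mol too high.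

That same saddle point carries other numbers, depending on the kind of energy. Zero-point energy brings a barrier that comes to 19.9 kcal/mol in electronic energy with zero-point energy above the separated molecules at ωB97M-V/def2-TZVP//B3LYP-D3(BJ)/def2-SVP in the gas phase. Enthalpy comes next, with a barrier that comes to 19.1 kcal/mol in enthalpy above the separated molecules at ωB97M-V/def2-TZVP//B3LYP-D3(BJ)/def2-SVP in the gas phase.

The free energy of activation is the gap in Gibbs free energy between the saddle point and the starting molecules, the quantity that enters a rate expression from transition-state theory.

Free energy then enters with a barrier that comes to 33.8 kcal/mol in free energy (harmonic, 1 atm) above the separated molecules at ωB97M-V/def2-TZVP//B3LYP-D3(BJ)/def2-SVP in the gas phase. Switching the treatment of the low modes gives a barrier that comes to 34.0 kcal/mol in free energy (low modes after Grimme, 1 atm) above the separated molecules at ωB97M-V/def2-TZVP//B3LYP-D3(BJ)/def2-SVP in the gas phase. The standard state is the remaining switch, and it gives a barrier that comes to 31.9 kcal/mol in free energy (harmonic, 1 M) above the separated molecules at ωB97M-V/def2-TZVP//B3LYP-D3(BJ)/def2-SVP in the gas phase. The low-mode version of that switch gives a barrier that comes to 32.1 kcal/mol in free energy (low modes after Grimme, 1 M) above the separated molecules at ωB97M-V/def2-TZVP//B3LYP-D3(BJ)/def2-SVP in the gas phase.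

Now keep the geometries and swap the method. On the geometries optimised at B3LYP-D3(BJ)/def2-SVP, the saddle point's and those of the minima on both sides, the barrier in electronic energy above the separated molecules in the gas phase comes to 11.1 kcal/mol at B3LYP-D3(BJ)/def2-SVP, 17.4 kcal/mol at ωB97X-D/6-311+G(d,p), 14.0 kcal/mol at ωB97X-D/def2-SVP, 19.3 kcal/mol at ωB97X-D/def2-TZVP and 18.0 kcal/mol at ωB97M-V/def2-TZVP. Each method can also be set against the geometry's own level. First, with B3LYP-D3(BJ)/def2-SVP as the reference, ωB97X-D/def2-SVP//B3LYP-D3(BJ)/def2-SVP gives a barrier, counted from the separated molecules, that is 2.9 kcal/mol higher, in electronic energy in the gas phase. Then, with B3LYP-D3(BJ)/def2-SVP as the reference, ωB97X-D/6-311+G(d,p)//B3LYP-D3(BJ)/def2-SVP gives a barrier, counted from the separated molecules, that is 6.3 kcal/mol higher, in electronic energy in the gas phase. Finally, with B3LYP-D3(BJ)/def2-SVP as the reference, ωB97X-D/def2-TZVP//B3LYP-D3(BJ)/def2-SVP gives a barrier, counted from the separated molecules, that is 8.2 kcal/mol higher, in electronic energy in the gas phase.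

Where the step leads is the remaining question. The path has a -24.3 kcal/mol reaction energy in electronic energy between the minima at the two ends of the path at ωB97M-V/def2-TZVP//B3LYP-D3(BJ)/def2-SVP in the gas phase. The geometry's own level yields a -23.2 kcal/mol reaction energy in electronic energy between the minima at the two ends of the path at B3LYP-D3(BJ)/def2-SVP in the gas phase. The separate molecules have a -32.9 kcal/mol reaction energy in electronic energy between the separate, relaxed molecules of the two sides at ωB97M-V/def2-TZVP//B3LYP-D3(BJ)/def2-SVP in the gas phase. The blind forecast of -18.0 kcal/mol for the reaction energy in electronic energy between the separate, relaxed molecules of the two sides at ωB97M-V/def2-TZVP//B3LYP-D3(BJ)/def2-SVP in the gas phase came out 14.9 kcal/mol too high.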